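What is "the barrier" of this step, when one saddle point seems to carry several numbers?

Let us take it slowly, starting from the drawing. In `C=CC[N:8]=[N+:2]=[N-:9].C/[CH:1]=[CH:7]/[N+](=O)[O-]>>C=CC[N:8]1[N:2]=[N:9][C@@H:7]([N+](=O)[O-])[C@@H:1]1C`, C7 carries the nitro group, C1 carries the methyl group and N8 carries the allyl group. The step drawn here, read from left to right, is a 1,3-dipolar cycloaddition of an azide to an alkene. N8-C1 and N9-C7 are the new bonds, and C1-C7 and N2-N8 each drop to a single bond. The product holds a five-membered ring.

Before any calculation, what might one say? The forecaster reasoned that the azide would not be strongly polarized. It reasoned that substituents on both ends of the alkene would also bear on the barrier. The forecaster reasoned that trading two pi bonds for two sigma bonds would make the step clearly exothermic. It thought that the nitrogen-rich ring and the lost conjugation of the alkene would temper this.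

Now we need a reference point. Energies are given in electronic energy at ωB97M-V/def2-TZVP//B3LYP-D3(BJ)/def2-SVP in the gas phase and a barrier is counted from the separated molecules, unless something else is named. The calculation arrives at a barrier of 15.7 kcal/mol at ωB97M-V/def2-TZVP//B3LYP-D3(BJ)/def2-SVP in the gas phase, in electronic energy, above the separated molecules. The blind forecast of 18.0 kcal/mol for the barrier in electronic energy above the separated molecules at ωB97M-V/def2-TZVP//B3LYP-D3(BJ)/def2-SVP in the gas phase proved 2.3 kcal/mol too high.

Now climb the ladder of energies, one rung at a time. The first rung holds a barrier of 17.0 kcal/mol at ωB97M-V/def2-TZVP//B3LYP-D3(BJ)/def2-SVP in the gas phase, in electronic energy with zero-point energy, above the separated molecules. Next stands a barrier of 16.3 kcal/mol at ωB97M-V/def2-TZVP//B3LYP-D3(BJ)/def2-SVP in the gas phase, in enthalpy, above the separated molecules. The ladder continues with a barrier of 30.8 kcal/mol at ωB97M-V/def2-TZVP//B3LYP-D3(BJ)/def2-SVP in the gas phase, in free energy (harmonic, 1 atm), above the separated molecules. Another handling of the low modes gives a barrier of 30.9 kcal/mol at ωB97M-V/def2-TZVP//B3LYP-D3(BJ)/def2-SVP in the gas phase, in free energy (low modes after Grimme, 1 atm), above the separated molecules.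

The standard state of a dissolved species is the reference concentration at which its free energy is quoted, commonly a molar one in place of a gas pressure. That change of footing brings a barrier of 28.9 kcal/mol at ωB97M-V/def2-TZVP//B3LYP-D3(BJ)/def2-SVP in the gas phase, in free energy (harmonic, 1 M), above the separated molecules. The top rung holds a barrier of 29.1 kcal/mol at ωB97M-V/def2-TZVP//B3LYP-D3(BJ)/def2-SVP in the gas phase, in free energy (low modes after Grimme, 1 M), above the separated molecules.

Now keep the geometries and change the method. Here one set of structures, the saddle point and the minima on both sides as optimised at B3LYP-D3(BJ)/def2-SVP, gives a barrier in electronic energy above the separated molecules in the gas phase of 8.7 kcal/mol at B3LYP-D3(BJ)/def2-SVP, 14.4 kcal/mol at B3LYP-D3(BJ)/def2-TZVP, 17.7 kcal/mol at M06-2X/def2-TZVP, 12.2 kcal/mol at ωB97X-D/def2-SVP and 15.7 kcal/mol at ωB97M-V/def2-TZVP. Against the geometry's own level, from B3LYP-D3(BJ)/def2-SVP to B3LYP-D3(BJ)/def2-TZVP//B3LYP-D3(BJ)/def2-SVP the barrier, counted from the separated molecules, rises by 5.7 kcal/mol; both barriers are in electronic energy in the gas phase. From B3LYP-D3(BJ)/def2-SVP to ωB97X-D/def2-SVP//B3LYP-D3(BJ)/def2-SVP the barrier, counted from the separated molecules, rises by 3.5 kcal/mol; both barriers are in electronic energy in the gas phase. From B3LYP-D3(BJ)/def2-SVP to M06-2X/def2-TZVP//B3LYP-D3(BJ)/def2-SVP the barrier, counted from the separated molecules, rises by 9.0 kcal/mol; both barriers are in electronic energy in the gas phase.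

Solvent comes in as the final setting. For acetonitrile, the barrier, counted from the separated molecules, moves by 0.8 kcal/mol on the way from the gas phase into a conductor-like polarizable continuum model of acetonitrile, at B3LYP-D3(BJ)/def2-SVP, in electronic energy: the two values count as about the same. With the second model, the barrier, counted from the separated molecules, moves by 0.4 kcal/mol on the way from the gas phase into the SMD (solvation model based on density) continuum model of acetonitrile, at B3LYP-D3(BJ)/def2-SVP, in electronic energy: the two values count as about the same. For toluene, the barrier, counted from the separated molecules, moves by 0.6 kcal/mol on the way from the gas phase into a conductor-like polarizable continuum model of toluene, at B3LYP-D3(BJ)/def2-SVP, in electronic energy: the two values count as about the same. With its second model, the barrier, counted from the separated molecules, moves by 0.2 kcal/mol on the way from the gas phase into the SMD (solvation model based on density) continuum model of toluene, at B3LYP-D3(BJ)/def2-SVP, in electronic energy: the two values count as about the same.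

Finally, where does the step lead? The step closes with a -25.1 kcal/mol reaction energy at ωB97M-V/def2-TZVP//B3LYP-D3(BJ)/def2-SVP in the gas phase, in electronic energy, between the minima at the two ends of the path. It also carries a -20.7 kcal/mol reaction energy at B3LYP-D3(BJ)/def2-SVP in the gas phase, in electronic energy, between the minima at the two ends of the path. It likewise has a -29.6 kcal/mol reaction energy at ωB97M-V/def2-TZVP//B3LYP-D3(BJ)/def2-SVP in the gas phase, in electronic energy, between the separate, relaxed molecules of the two sides. The blind forecast of -21.0 kcal/mol for the reaction energy in electronic energy between the separate, relaxed molecules of the two sides at ωB97M-V/def2-TZVP//B3LYP-D3(BJ)/def2-SVP in the gas phase proved 8.6 kcal/mol too high.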